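`c1ccc([N-:5][N+:9]#[CH:4])cc1.C[CH:2]=[CH2:8]`

If the methyl group on C2 of this ring closure is swapped for a nitro group, what happens to the barrier and to the transition state?

Begin with the drawing. The methyl member is `c1ccc([N-:5][N+:9]#[CH:4])cc1.C[CH:2]=[CH2:8]>>C[C@H:2]1[CH:4]=[N:9][N:5](c2ccccc2)[CH2:8]1`. The three-atom chain `[CH:4]#[N+:9][N-:5]c1ccccc1` ends in C4 on one side and in N5 on the other, with N9 between them, and N5 carries the phenyl group. The alkene `[CH2:8]=[CH:2]C` has its double bond between C2 and C8, and the methyl group sits on C2. The nitro member replaces that alkene by `[CH2:8]=[CH:2][N+](=O)[O-]`, with the nitro group on the same carbon and everything else unchanged. Two bonds form, C4-C2 and N5-C8, while C2-C8 drops to a single bond and C4-N9 drops from a triple to a double bond, so a ring of five atoms closes. The changed group stands on C2, an atom that gains a bond in this step.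

What could be said from the structures alone? The forecaster reasoned that the dipole's occupied orbital would act on the alkene's empty orbital. It reasoned that the nitro group would pull that empty orbital down sharply. It reasoned that the methyl group would raise that orbital slightly and weaken the interaction. The forecaster expected the nitro member to have the lower barrier, and it guessed a size for the gap.

What follows is electronic energy at ωB97M-V/def2-TZVP on geometries from B3LYP-D3(BJ)/def2-SVP in the gas phase wherever nothing else is named, with each barrier counted from the separated molecules. As for the direction of the effect, the blind forecast that the nitro member would have the lower barrier holds: the barrier in electronic energy above the separated molecules at ωB97M-V/def2-TZVP//B3LYP-D3(BJ)/def2-SVP in the gas phase for the nitro member, 1.8 kcal/mol, is lower than that for the methyl member, 8.2 kcal/mol. The blind forecast of 6.0 kcal/mol for the gap by which the nitro member would lie below the other, both barriers taken in electronic energy above the separated molecules at ωB97M-V/def2-TZVP//B3LYP-D3(BJ)/def2-SVP in the gas phase, came out 0.4 kcal/mol too small, which counts as a hit. Across the swap on C2, the barrier in electronic energy above the separated molecules at ωB97M-V/def2-TZVP//B3LYP-D3(BJ)/def2-SVP in the gas phase of the nitro member lies 6.4 kcal/mol below that of the methyl member.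

Now turn to the two transition states, where the reacting atoms form a ring of five atoms, and take the bonds one at a time. The bond orders are of Wiberg's kind, in the IAO basis, at B3LYP-D3(BJ)/def2-SVP. Start with C4-C2, at the carbon that carries the changed group. The methyl member shows C4-C2 at 2.30 Å and N5-C8 at 2.47 Å at the transition state of the methyl member, and the nitro member shows C4-C2 at 2.32 Å and N5-C8 at 2.31 Å at the transition state of the nitro member. The two members are about the same in the C4-C2 distance and the mean share of their change in bond order that the two forming bonds have made, all at the transition state.

Next comes N5-C8, at the methylene end C8, right beside the changed carbon. N5-C8 at the transition state of the methyl member, 2.47 Å, is longer than that bond at the transition state of the nitro member, 2.31 Å.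

How evenly do the two forming bonds move in each member? The synchronicity at the transition state of the nitro member, 0.97, is larger than that at the transition state of the methyl member, 0.86. At the transition state of the nitro member, N5-C8 and C4-C2 are about equally far along. Along the path as a whole, the transition state is early in both members.

Where the step ends is the last thing to compare: the ring stands closed, and the reaction energy in electronic energy between the separate, relaxed molecules of the two sides at ωB97M-V/def2-TZVP//B3LYP-D3(BJ)/def2-SVP in the gas phase for the methyl member, -67.8 kcal/mol, and that for the nitro member, -68.4 kcal/mol, are about the same.

Which distance at the transition state goes with the barrier in this pair?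

In this pair the lower barrier in electronic energy above the separated molecules at ωB97M-V/def2-TZVP//B3LYP-D3(BJ)/def2-SVP in the gas phase goes with the shorter N5-C8 distance at the transition state.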